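Here is the problem as it is set. You are given the reaction `O[CH2:7]O.C=[C:2]=[N+:6]=[C-:3]C>>C=[CH:2]/[N:6]=[C:3](/C)[CH:7](O)O`, in which the diol `OCO` meets the cumulene `C=C=[N+]=[C-]C` and one molecule, `C=C/N=C(/C)C(O)O`, stands on the product side. How high is the barrier, and what kind of transition state is it by position? The answer is wanted in this convention.

The RGD1 data set reports no path followed from this saddle point at a DFT level; it assigned the saddle point to this reaction with a trained classifier. The saddle point and the energies are the set's: electronic energies at B3LYP-D3/TZVP in the gas phase, each side as the set optimised it, each molecule on its own. Ours, at B3LYP-D3(BJ)/def2-SVP on the set's geometries, are the bond orders (Wiberg, IAO basis) and the IAO charges.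

Now the solution, and you begin with the drawings. Which bonds change? C7-H7 breaks, C2-H7 forms, and C7-C3 forms. Count the reacting atoms with me: C7, H7, C2, N6 and C3, a ring of five atoms at the transition state. In the drawing N6 bears the formal positive charge and C3 the formal negative one; C7 bears two hydroxyl groups.

What would you expect from the structures alone? The forecaster reasoned that C2 should take up H7 with its bonding pair. It reasoned that the oxygen lone pairs on C7 would ease this hydrogen shift, so that the breaking bond should be only moderately stretched. The forming bond to H7 was expected to be somewhat longer than the breaking one. The forecaster thought that a charged cumulene going to a neutral imine should release much energy, and that the barrier should therefore be moderate.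

Where does H7 stand at the saddle point? The optimised structure has C7-H7 at 1.38 Å at the transition state and C2-H7 at 1.38 Å. On the breaking bond: the forecast of 1.30 Å for C7-H7 came out 0.08 Å too short, which counts as a hit. The forecast of 1.42 Å for C2-H7 came out 0.04 Å too long, which counts as a hit. And the new carbon-carbon contact? There you find C7-C3 at 2.54 Å.

How far have the bonds come? On average the three forming and breaking bonds stand at 40% of their change in bond order. This is a central transition state.

How high is the climb? The calculation finds a barrier above the separate reactants that comes to 28.4 kcal/mol. As to that height, the blind forecast of 24.0 kcal/mol for the barrier came out 4.4 kcal/mol too low. For the product side you get a reaction energy that comes to -61.1 kcal/mol. The way back meets a reverse barrier above the product that comes to 89.5 kcal/mol.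

The answer: a barrier of 28.4 kcal/mol above the separate reactants at B3LYP-D3/TZVP; a central transition state.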